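`[CH:5]#[N+:2][O-:1].CCN(C)[C:8]#[N:4]>>CCN(C)[c:8]1[o:1][n:2][cH:5][n:4]1`

`[CH:5]#[N+:2][O-:1].CC(C)N(C)[C:8]#[N:4]>>CC(C)N(C)[c:8]1[o:1][n:2][cH:5][n:4]1`

Taken from left to right as drawn, the one reaction is a 1,3-dipolar cycloaddition of a nitrile oxide to a cyano group and so is the other.

The single change between the two structures is one group: the ethyl member carries an ethyl group on the amine nitrogen of its cyano partner, and the isopropyl member carries an isopropyl group on that nitrogen. On the left-hand side of each reaction stand two separate molecules. One is the nitrile oxide, with C5 triply bonded to N2 and N2 bonded to O1, a positive formal charge on N2 and a negative one on O1. The other is the partner with the cyano group, C8 triply bonded to N4, and C8 bonded to an amine nitrogen that also bears a methyl group. On the right-hand side of each stands one molecule, a five-membered ring of O1, N2, C5, N4 and C8. That ring has two bonds that the left-hand side lacks, C5-N4 and O1-C8. Gone are the triple bonds C5-N2 and N4-C8, both of which are ring bonds on the right-hand side, and gone are the two formal charges. The changed group stands not on an atom whose bonds change but on a neighbour of one: the amine nitrogen is the neighbour of C8, and the group sits on that nitrogen, on both sides.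

The four reaction energies are electronic energies, computed at B3LYP-D3(BJ)/def2-SVP; a difference of 1.0 kcal/mol or less is too close to call; above that, the lower reaction energy is the more negative or less positive one; for both members the reaction energy is taken between the separate, relaxed molecules of the two sides, right-hand side less left-hand side; the same structures, those optimised in the gas phase, are used in both media.

In the gas phase the ethyl member shows a reaction energy of -64.7 kcal/mol, the isopropyl member one of -63.4 kcal/mol; the difference comes to 1.3 kcal/mol, and the lower value belongs to the ethyl member.

The reaction energies in a conductor-like polarizable continuum model of acetonitrile are -59.8 kcal/mol (the ethyl member) and -58.8 kcal/mol (the isopropyl member); neither is named as the lower, since 1.0 kcal/mol is too close to call.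

Run the isopropyl member's reaction forwards and the ethyl member's backwards, on paper: the energy of that exchange is the isopropyl member's reaction energy less the ethyl member's.

The shifts from the gas phase to the conductor-like model of acetonitrile are +4.9 kcal/mol (the ethyl member) and +4.6 kcal/mol (the isopropyl member); the difference reads +1.3 kcal/mol in the gas phase and +1.0 kcal/mol in the conductor-like model of acetonitrile and so changes by 0.3 kcal/mol.

From 45 reactions of this class 60 pairs were formed and counted: signs aside, the median is 3.8 kcal/mol for a reaction energy's shift and 0.8 kcal/mol for a difference's change, and 1.1 kcal/mol bounds the change in eight pairs out of ten; of 39 pairs with a lower member in the gas phase, that member is still the lower in the conductor-like model of acetonitrile in 35, the other one in none, and the call is too close in 4; that count includes this pair.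

For one more pair from the class, estimate the difference in the conductor-like model of acetonitrile by the one in the gas phase; eight times out of ten the two lie within 1.1 kcal/mol; the lower member stays the lower in 35 of 39 pairs that can be ranked; one reaction energy alone shifts by 3.8 kcal/mol in the median, at least double the 0.8 kcal/mol of a difference; the 1.1 kcal/mol reflects how the differences scatter, not how accurate the continuum model is.

The rule, applied to this pair, misses by 0.3 kcal/mol, within the 1.1 kcal/mol allowed; the ranking that can be given in the gas phase, with the ethyl member lower, is too close to call in the conductor-like model of acetonitrile.

How often such an estimate holds was counted on some computed cases of the class; for further cases it may hold less often.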